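Which bonds have to be made and broken in `Clc1ccc([C:6]2(c3ccc(Cl)cc3)[N:9]=[N:4][CH2:5][S:3]2)cc1>>Clc1ccc([C-:6](c2ccc(Cl)cc2)[S+:3]=[CH2:5])cc1.[N:9]#[N:4]`, and what stands on each side of that step?

C5-N4 and N9-C6 are the two bonds that have to break. As drawn, from left to right, this step is a loss of dinitrogen from a 2,5-dihydro-1,3,4-thiadiazole to a reactive thiocarbonyl ylide, which goes on to a thiirane in the Barton-Kellogg olefination.

The left side holds one neutral molecule, `Clc1ccc([C:6]2(c3ccc(Cl)cc3)[N:9]=[N:4][CH2:5][S:3]2)cc1`. Its five-membered ring contains two carbons, two nitrogens and one sulfur. In ring order, C6 is bonded to N9, N9 is doubly bonded to N4, N4 is bonded to C5, C5 is bonded to S3, and S3 is bonded to C6. Beside its ring bonds to N9 and S3, C6 carries two para-chlorophenyl groups and has no hydrogen. C5 is a methylene carbon with two hydrogens. S3, N9 and N4 carry no substituent outside the ring.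

The right side holds two molecules. One is `[N:9]#[N:4]`, dinitrogen, made of N9 and N4 alone. The other, `Clc1ccc([C-:6](c2ccc(Cl)cc2)[S+:3]=[CH2:5])cc1`, is the thiocarbonyl ylide, a chain of C6, S3 and C5 with a formal negative charge on C6 and a formal positive charge on S3, and the two charges cancel. C6 there has three neighbours: S3 and one ring carbon of each para-chlorophenyl group.

No pair of atoms that is unconnected on the left is bonded on the right. C5-S3, a single bond on the left, rises to a double bond on the right. N4-N9, a double bond on the left, rises to a triple bond.

All energies are electronic energies in the gas phase; reaction energies are differences between the separate, relaxed molecules of the two sides; one set of geometries, optimised at B3LYP-D3(BJ)/def2-SVP, serves both levels. At B3LYP/def2-SVP this step's reaction energy is -2.3 kcal/mol; at B3LYP-D3(BJ)/def2-SVP it is 2.9 kcal/mol; that is a shift of +5.2 kcal/mol; the two levels give the reaction energy opposite signs. Over 31 counted steps of this class, shifts run from +3.3 kcal/mol to +6.1 kcal/mol in eight cases of ten, with a median of +5.2 kcal/mol; among those counted, this step lies inside that span. Given a further step of the class, the class's rule gives its reaction energy at B3LYP-D3(BJ)/def2-SVP as the one at B3LYP/def2-SVP plus 5.2 kcal/mol; the margin is 1.9 kcal/mol, that span's farthest reach from its median; what the margin covers is the shift's spread among the counted steps, not the error of either level. Worked on this step, -2.3 kcal/mol plus 5.2 kcal/mol makes 2.9 kcal/mol: the value at B3LYP-D3(BJ)/def2-SVP, to the tenth. B3LYP-D3(BJ)/def2-SVP puts this step's reaction energy too high: on the same geometries ωB97M-V/def2-TZVP gives +0.4 kcal/mol.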